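Look at what sits on the ring of this reactant, `C[N:3]1[C:8](=O)[CH2:5][C@H:1]1c1cccc(C(F)(F)F)c1`. N3 carries a methyl group. C8 carries a carbonyl oxygen and is bonded to N3, an amide carbon. C5 is a methylene group with two hydrogens. C1 carries one hydrogen and a phenyl ring, and that phenyl ring has a trifluoromethyl group meta to C1. And the ring itself? It has four members: N3 is bonded to C1 and C8, and C5 is bonded to C8 and C1.

What becomes of this molecule? Here is the step as drawn: `C[N:3]1[C:8](=O)[CH2:5][C@H:1]1c1cccc(C(F)(F)F)c1>>C[N:3]=[C:8]=O.FC(F)(F)c1cccc([CH:1]=[CH2:5])c1`. As drawn, from left to right, this step is a [2+2] cycloreversion of a beta-lactam to an alkene and an isocyanate.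

Which bonds change? C5-C8 breaks. C1-N3 breaks. These are opposite edges of the ring, so the one molecule becomes two. C5-C1 rises to a double bond, and N3-C8 rises to a double bond. What does each atom bear now? In the alkene `[CH2:5]=[CH:1]c1cccc(C(F)(F)F)c1`, C1 bears the aryl ring, one hydrogen and its double bond to C5, and the stereocentre drawn at C1 is gone. In the isocyanate `C[N:3]=[C:8]=O`, C8 bears two double bonds, one to N3 and one to oxygen, and N3 bears the methyl group.

Both barriers are electronic energies in the gas phase, counted from the reactant at its lowest located minimum, on geometries from B3LYP-D3(BJ)/def2-SVP. From B3LYP-D3(BJ)/def2-SVP to B3LYP-D3(BJ)/def2-TZVP this step's barrier goes from 49.4 kcal/mol to 44.8 kcal/mol: by -4.6 kcal/mol. In its class, 43 steps computed alike, the same change comes to -4.8 kcal/mol in the median and to between -5.3 kcal/mol and -4.2 kcal/mol in eight of ten: this step lies inside that span. Take the barrier at B3LYP-D3(BJ)/def2-SVP of a next step computed alike and add the median of its class; the barrier at B3LYP-D3(BJ)/def2-TZVP should lie within 0.6 kcal/mol of that: it held in eight of ten or more of these steps. Taken as it is, this step's barrier at B3LYP-D3(BJ)/def2-SVP misses the one at B3LYP-D3(BJ)/def2-TZVP by 4.6 kcal/mol; the sum with the median, 44.6 kcal/mol, is 0.2 kcal/mol off, within the allowance. This step is one of the 43 steps counted.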